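I start with what is drawn. The reactant is `C[CH:1](C)[C@H:7](N)[CH:8]=O`. C1 carries two methyl groups and the hydrogen H1. C7 sits next to it and carries the amino group. C8 is the aldehyde carbon, bonded to C7 and double-bonded to oxygen. The products are `C[C:1](C)=[CH:7]N` and `O=[CH2:8]`.

Now the bonds. C1-H1 breaks. C8-H1 forms. C7-C8 breaks. C7-C1 rises to a double bond. The reacting atoms C1, H1, C8 and C7 form a ring of four atoms at the transition state. I fix that picture and move on.

What would one say from the structures alone? The forecaster reasoned that a hydrogen passing between two carbons in so small a ring has poor overlap. It reasoned that the sigma bond to the aldehyde carbon must turn into the new pi bond during the same passage, so the barrier should be very large. The forecaster thought that the methyl groups and the amino group would help only the products. The forecaster expected an energy-consuming reaction, and it inferred that the transition state would therefore be late. On the hydrogen, the forecaster argued that H1 should let go of C1 before it is tied to C8, since C8 would need to become a good acceptor. It expected a single passage with no intermediate.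

Now I walk the path. Two conventions come before any value. For the energies, what follows is electronic energy at B3LYP-D3(BJ)/def2-SVP in the gas phase wherever nothing else is named, with each barrier counted from the minimum at the reactant end of the path. For the bonds, bond orders are Wiberg bond orders in the IAO basis.

I look at the hydrogen on the way up, and at the carbon-carbon bond beside it. In the calculation, at 26% of the stretch of the path in which the bonds change the electronic energy at B3LYP-D3(BJ)/def2-SVP in the gas phase is 48.6 kcal/mol above the minimum at the reactant end of the path, with C8-H1 at 1.47 Å (bond order 0.27), C1-H1 at 1.34 Å (0.61), C7-C8 at 1.60 Å (0.88).

Next question: where is the top? The calculation places it plainly: the transition state comes at 43% of the stretch of the path in which the bonds change. The climb to it comes out as a 64.5 kcal/mol barrier in electronic energy above the minimum at the reactant end of the path at B3LYP-D3(BJ)/def2-SVP in the gas phase. A single-point check on the same geometry yields a 68.1 kcal/mol barrier in electronic energy above the minimum at the reactant end of the path at ωB97M-V/def2-TZVP//B3LYP-D3(BJ)/def2-SVP in the gas phase. As to the height, the blind forecast of 78.0 kcal/mol for the barrier in electronic energy above the minimum at the reactant end of the path at B3LYP-D3(BJ)/def2-SVP in the gas phase lies 13.5 kcal/mol over the calculated value. On the position of the top: the blind forecast that the transition state would be late does not hold: judged by how far the bond changes have come, the transition state is central.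

Do the bonds change one after the other? I take the hydrogen donor bond and the carbon-carbon bond as a pair. Along the path C1-H1 changes before C7-C8. The acceptor side gets the same question, and along the path C7-C8 lags behind C8-H1. Then the two bonds to H1 against each other: the blind forecast that C1-H1 would change before C8-H1 along the path has the numbers leaning its way: the bond orders put C1-H1 ahead, though the lead is not wide enough on every measure for a firm call.

Past the top I watch C7-C8 and the two fragments it joins. On the far side, at 76% of the stretch of the path in which the bonds change the electronic energy at B3LYP-D3(BJ)/def2-SVP in the gas phase is 46.8 kcal/mol above the minimum at the reactant end of the path, with C8-H1 at 1.12 Å (bond order 0.89), C1-H1 at 2.21 Å (0.00), C7-C8 at 1.95 Å (0.32).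

One matter is left, the number of stages. The blind forecast that the path would run in one stage holds: the path runs in one stage.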